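Question: how high is the barrier of the step `CC(C)[C:5]1=[CH:2][C@:10]2(C)[N:11]=[N:1][C@H:3]1[N:6]=[N:7]2>>CC(C)[c:5]1[cH:3][n:1][n:11][c:10](C)[cH:2]1.[N:6]#[N:7]`, and how far does that number differ from one level of theory to the next?

Answer: the drawn reactant has two bridgehead atoms, C3 and C10. C10 carries a methyl group and C3 carries a hydrogen. The isopropyl group stands on C5, the ring neighbour of C3, and C5 is drawn double-bonded to C2, which carries a hydrogen and is bonded to C10. Two bridges of two nitrogen atoms span C3 and C10: N1 and N11 in one, N6 and N7 in the other. Two bonds must break, C10-N7 and N6-C3. N6 and N7 then leave as dinitrogen, and C2, C5, C3, N1, N11 and C10 remain as a six-membered ring.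

As drawn, from left to right, this step is a retro-Diels-Alder loss of dinitrogen from the bicyclic adduct of an azine and an alkyne.

The saddle point and the minima on both sides were optimised at B3LYP-D3(BJ)/def2-SVP, and every other level is a single point on those geometries. What does each level do to the barrier, and how high is the barrier at each of them? From here on, what follows is electronic energy at B3LYP-D3(BJ)/def2-SVP in the gas phase wherever nothing else is named, with each barrier counted from the reactant at its lowest located minimum.

Take the dispersion term alone. At B3LYP-D3(BJ)/def2-SVP, in electronic energy, the D3(BJ) dispersion term moves the barrier, counted from the reactant at its lowest located minimum, by 0.1 kcal/mol, which counts as about the same. Now the basis set is exchanged while the rest of the level stays. Set against B3LYP-D3(BJ)/def2-SVP, B3LYP-D3(BJ)/6-31G(d)//B3LYP-D3(BJ)/def2-SVP moves the barrier, counted from the reactant at its lowest located minimum, by 0.2 kcal/mol, which counts as about the same, both in electronic energy in the gas phase. For a second exchange of basis set, set against B3LYP-D3(BJ)/def2-SVP, B3LYP-D3(BJ)/def2-TZVP//B3LYP-D3(BJ)/def2-SVP moves the barrier, counted from the reactant at its lowest located minimum, by 0.6 kcal/mol, which counts as about the same, both in electronic energy in the gas phase. A further level stands on the same geometries, and set against B3LYP-D3(BJ)/def2-SVP, PBE0-D3(BJ)/def2-TZVP//B3LYP-D3(BJ)/def2-SVP moves the barrier, counted from the reactant at its lowest located minimum, by 1.0 kcal/mol, which counts as about the same, both in electronic energy in the gas phase.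

With the shifts told, what are the barriers themselves? On the geometries optimised at B3LYP-D3(BJ)/def2-SVP, the saddle point's and those of the minima on both sides, the barrier in electronic energy above the reactant at its lowest located minimum in the gas phase comes to 1.4 kcal/mol at B3LYP-D3(BJ)/def2-SVP, 1.3 kcal/mol at B3LYP/def2-SVP, 1.2 kcal/mol at B3LYP-D3(BJ)/6-31G(d), 0.8 kcal/mol at B3LYP-D3(BJ)/def2-TZVP, 2.4 kcal/mol at PBE0-D3(BJ)/def2-TZVP and 2.4 kcal/mol at ωB97M-V/def2-TZVP.

What energy lies between the two sides of the step, taken in the same order of levels? The answer opens with a -58.6 kcal/mol reaction energy in electronic energy between the separate, relaxed molecules of the two sides at B3LYP-D3(BJ)/def2-SVP in the gas phase. Next in line stands a -63.9 kcal/mol reaction energy in electronic energy between the separate, relaxed molecules of the two sides at B3LYP/def2-SVP//B3LYP-D3(BJ)/def2-SVP in the gas phase. The exchange of basis set brings a -56.9 kcal/mol reaction energy in electronic energy between the separate, relaxed molecules of the two sides at B3LYP-D3(BJ)/6-31G(d)//B3LYP-D3(BJ)/def2-SVP in the gas phase. The second exchange brings a -62.9 kcal/mol reaction energy in electronic energy between the separate, relaxed molecules of the two sides at B3LYP-D3(BJ)/def2-TZVP//B3LYP-D3(BJ)/def2-SVP in the gas phase. Then comes a -53.2 kcal/mol reaction energy in electronic energy between the separate, relaxed molecules of the two sides at PBE0-D3(BJ)/def2-TZVP//B3LYP-D3(BJ)/def2-SVP in the gas phase. The series ends with a -60.4 kcal/mol reaction energy in electronic energy between the separate, relaxed molecules of the two sides at ωB97M-V/def2-TZVP//B3LYP-D3(BJ)/def2-SVP in the gas phase.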